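Two new bonds have to be made in `C[C:8](F)=[C:5]=O.COC(=O)OC[CH:9]=[O:4]>>COC(=O)OC[C@H:9]1[C@@:8](C)(F)[C:5](=O)[O:4]1`: C8-C9 forms between the end carbon of one molecule and the aldehyde carbon of the other, and C5-O4 forms between the central carbon of the first molecule and the aldehyde oxygen. C8-C5 drops to a single bond, and C9-O4 drops to a single bond. One molecule is a small ketene: its end carbon C8 bears a methyl group and a fluorine atom, and its central carbon C5 bears the ketene oxygen. The other molecule is an aldehyde: C9 bears one hydrogen and a methylene group, and that methylene is tied through oxygen to a methyl carbonate group. The product holds one new ring of four atoms, three carbons and one oxygen. In it C8 and C9 are saturated carbons, each a stereocentre as drawn, and O4 links C9 to C5, which is now a carbonyl carbon with a second oxygen on it.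

As drawn, this reaction is a [2+2] cycloaddition of a ketene with a carbonyl compound to a beta-lactone; a card (the numbers of one class's reactions, counted together) of that class is counted over 43 such reactions that we have computed ourselves; without exception they pair dichloroketene, or a ketene with a methyl group and a further group on its end carbon, with an aliphatic aldehyde. Electronic energies throughout, at ωB97M-V/def2-TZVP//B3LYP-D3(BJ)/def2-SVP in the gas phase; barriers are measured from the separated molecules. 20.5 kcal/mol is the card's median barrier, and 14.8 kcal/mol to 26.1 kcal/mol holds eight of ten of its barriers. For a member left out, the estimate by the others' median lies 3.4 kcal/mol from its calculated barrier on the mean; it comes within two kcal/mol for 37% of the members. The estimate for this reaction is 20.5 kcal/mol: the median of the members beside it. Computed for this reaction itself, the barrier is 18.2 kcal/mol. That lies inside the span of the card's middle eight tenths. Estimate and calculation lie 2.3 kcal/mol apart, the estimate too high; on the mean the card errs by 3.4 kcal/mol, so this miss is the smaller. At the saddle point, C8-C9: between 2.11 Å and 2.60 Å in eight of ten of the card's reactions, 2.39 Å by the card's estimate, 2.44 Å in the calculation; C5-O4: between 1.58 Å and 2.08 Å in eight of ten of the card's reactions, 1.86 Å by the card's estimate, 1.79 Å in the calculation.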